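Let us start with the bonds that have to be made and broken, and put the labelled reaction on the board: `O=[C:1]=[C:9](F)F.C[C:6]#[C:3]C1CCC1>>C[C:6]1=[C:3](C2CCC2)[C:9](F)(F)[C:1]1=O`

As drawn, from left to right, this step is a [2+2] cycloaddition of a ketene with an alkyne to a cyclobutenone.

Two bonds form, C9-C3 and C1-C6, and none breaks outright. C9-C1, the carbon-carbon double bond of the ketene, drops to a single bond. C6-C3, triple as drawn, stands as the double bond of the new ring. The ketene brings C1 and C9, and the alkyne brings C3 and C6. C1 is the ketene carbon that carries the oxygen, and that carbon-oxygen double bond is still drawn in the ring as a carbonyl group. C9 carries the two fluorines. On the alkyne, C6 bears the methyl group and C3 bears the cyclobutyl ring. C1, C9, C3 and C6 are the ring atoms of the drawn product, where the fluorine-bearing C9 stands next to C3 and the carbonyl carbon C1 stands next to C6.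

Several matters are open, and we take each one where the path reaches it. We need an energy scale for the walk along the path. Unless something else is named, an energy here is an electronic energy at B3LYP-D3(BJ)/def2-SVP in the gas phase and a barrier is counted from the complex of the two partners. The bonds need a scale as well. The bond orders are of Wiberg's kind, in the IAO basis and the charges are IAO charges.

Now the two forming bonds, C9-C3 and C1-C6. Once 1% of the stretch of the path in which the bonds change lies behind, the electronic energy at B3LYP-D3(BJ)/def2-SVP in the gas phase has come to 2.5 kcal/mol above the complex of the two partners; C9-C3 measures 2.91 Å (bond order 0.02), C1-C6 measures 2.38 Å (0.11).

Where does the transition state lie? The transition state is reached at 15% of the stretch of the path in which the bonds change. How far have the two forming bonds come there? Early or late is judged here by the bond orders: on average the two forming bonds have come 20% of their way at the transition state (early under 40%, late over 60%), which makes it early; the place on the way, in per cent of the stretch, is a second measure.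

How high is that saddle point? The calculation gives a barrier that comes to 4.8 kcal/mol in electronic energy above the complex of the two partners at B3LYP-D3(BJ)/def2-SVP in the gas phase. Beside it stands a barrier that comes to 6.4 kcal/mol in electronic energy above the complex of the two partners at ωB97M-V/def2-TZVP//B3LYP-D3(BJ)/def2-SVP in the gas phase.

Do C9-C3 and C1-C6 change together or one after the other? Along the path C1-C6 changes before C9-C3. In numbers, C1-C6 reaches half of its change at 20% of the stretch of the path in which the bonds change, and C9-C3 reaches half of its change at 67% of that stretch. And at the transition state, which of C1-C6 and C9-C3 has come further? C1-C6 is further along than C9-C3 at the transition state. The path runs in two stages through a single transition state, with no minimum between them.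

Now C9-C3 again, with C1-C6 beside it. Once 76% of the stretch of the path in which the bonds change lies behind, the electronic energy at B3LYP-D3(BJ)/def2-SVP in the gas phase has come to 12.6 kcal/mol below the complex of the two partners; C9-C3 measures 2.04 Å (bond order 0.61), C1-C6 measures 1.51 Å (0.92).

At 76% of that stretch the path is not yet at its end: the energy there lies 56.0 kcal/mol above the minimum at the product end of the path. The calculation closes with a reaction energy of -68.6 kcal/mol in electronic energy between the minima at the two ends of the path at B3LYP-D3(BJ)/def2-SVP in the gas phase.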